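What can be read off the drawing before any number is asked for? In `C=[CH:2][O:3][CH2:9][N:1](C)CN` the nitrogen N1 carries a methyl group, an aminomethyl group and the methylene carbon C9. C9 is bonded on its other side to the oxygen O3, and O3 is bonded to C2, the inner carbon of a vinyl group. The products are `[O:3]=[CH2:9]` and `C=[CH:2][N:1](C)CN`. So the vinyl carbon changes hands: N1-C2 forms, C2-O3 breaks, C9-N1 breaks. The four atoms N1, C2, O3 and C9 are the reacting atoms, and they form a ring of four atoms at the transition state.

What would one say from the structures alone? The forecaster reasoned that a four-centre exchange of this kind should be costly. It thought that the lone pairs on O3 could ease the departure of the amine from C9. It also thought that the lone pair on N1 could begin to bond to C2 while that carbon was still attached to oxygen. The forecaster argued that the carbon-oxygen bond of the vinyl ether should give way only once the new carbon-nitrogen bond was largely in place. From this the forecaster expected N1-C2 to change before C2-O3. It expected a single stage without an intermediate, and it expected a transition state midway between the two ends. The forecaster judged that the two easing features should keep the barrier below what a four-centre process might otherwise demand.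

Before any of this is tested, two conventions have to be known. On the energies: barriers are counted from the minimum at the reactant end of the path; unless something else is named they are given in electronic energy, in the gas phase, at B3LYP-D3(BJ)/def2-SVP. On the bonding measures: by bond order is meant the Wiberg bond order in the IAO basis, by charge the IAO charge.

Where do the atoms of the ring stand at the start of the stretch? Look at the distance from nitrogen to the vinyl carbon and at the two breaking bonds of the ring: 2% into the stretch of the path in which the bonds change, the electronic energy at B3LYP-D3(BJ)/def2-SVP in the gas phase stands at 22.6 kcal/mol above the minimum at the reactant end of the path; N1-C2 is 2.21 Å long (bond order 0.07), C2-O3 is 1.39 Å long (0.99), C9-N1 is 1.42 Å long (1.04).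

How high is the top? The path passes over a barrier of 56.1 kcal/mol in electronic energy above the minimum at the reactant end of the path at B3LYP-D3(BJ)/def2-SVP in the gas phase. A single-point energy on the same geometry yields a barrier of 53.0 kcal/mol in electronic energy above the minimum at the reactant end of the path at ωB97M-V/def2-TZVP//B3LYP-D3(BJ)/def2-SVP in the gas phase. On the height, the blind forecast of 42.0 kcal/mol for the barrier in electronic energy above the minimum at the reactant end of the path at B3LYP-D3(BJ)/def2-SVP in the gas phase was 14.1 kcal/mol too low.

Where on the path is that top? The transition state comes at 38% of the stretch of the path in which the bonds change. As for its position, the blind forecast that the transition state would be central holds: judged by how far the bond changes have come, the transition state is central.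

Beyond the top the bond to watch is the one from C9 to nitrogen, beside the state of the other two: 74% into the stretch of the path in which the bonds change, the electronic energy at B3LYP-D3(BJ)/def2-SVP in the gas phase stands at 32.4 kcal/mol above the minimum at the reactant end of the path; N1-C2 is 1.45 Å long (bond order 0.99), C2-O3 is 2.34 Å long (0.03), C9-N1 is 1.83 Å long (0.43).

Do the three bonds change as one? For the pair that shares the nitrogen, along the path N1-C2 changes before C9-N1. The oxygen side has its own statement: along the path C9-N1 lags behind C2-O3. What of the two bonds at the vinyl carbon? The blind forecast that N1-C2 would change before C2-O3 along the path stays open: the calculation does not settle it.

One question is left, whether anything interrupts the path between its ends. The forecast that the path would run in one stage holds: the path has a single stage.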